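How high is the barrier to turning this bond? Turn to the drawing and find out what has to move.

`[CH2:1]1[N:4]([C:7]([N:3]([CH3:2])C)=[O:6])[CH2:5]CC(=C1)c1c2c(oc1)c(O[C@@H](c1c(c(F)ccc1Cl)Cl)C)c(N)nc2`

Start at the carbonyl carbon C7. It carries O6, the dimethylamino nitrogen N3 with methyl C2 and its partner, and the ring nitrogen N4. N4 sits in a six-membered ring with a ring double bond, between the methylenes C1 and C5. The moving part is C7-N4. What happens along it? No bond forms or breaks: this is a rotation about the carbon-nitrogen bond in a urea. Where do the numbers come from? OrbMol v2 (a neural network potential) supplied both energies and geometries.

The forecaster, given only the drawing and the motion, reasoned first that N4 and N3 competed for the same carbonyl, so each donated less than in a simple amide and the partial double bond was already weak at the start. Crowding between the ring methylene facing N3 and the methyls on N3 was taken to twist the urea and leave both nitrogens somewhat pyramidal, which cost part of the conjugation before any turning began. At the saddle, the ring plane at N4 was pictured standing roughly perpendicular to the urea plane, with N4 pyramidalized and its lone pair out of the carbonyl system. N3 was thought to flatten there and donate more strongly, recovering some of the loss, while the clash between the ring and the dimethylamino group eased. Start and end differed only in which ring methylene faced O6, allylic C1 or homoallylic C5, so the forecaster took them as almost equal in energy and gave the distant furopyridine and dichlorofluorophenyl ether almost no influence. The conclusion was a barrier well below that of an ordinary amide, with the axis stretching toward a single bond between an amine nitrogen and a carbonyl carbon.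

What did the calculation find? Barriers start from the starting form, as gas-phase electronic energy. The turning passes through a saddle point 5.1 kcal/mol above the start. The path started from one starting conformer. For the barrier the forecast came to 8.0 kcal/mol, 2.9 kcal/mol too high.

And the ends of the path? The end lies at -0.5 kcal/mol against the start, which counts as level. The side of O6 is held by C5 in the starting form and by C1 in the final form.

How far does the ring turn? The torsion angle O6-C7-N4-C1 moves from about 130° in the starting form to 61° at the top of the barrier and to about 5° in the final form. The torsion O6-C7-N4-C5 is about -5° in the starting form, -61° at the top of the barrier and about -135° in the final form. At the top of the barrier C5 and C1 straddle the carbonyl plane and lean toward O6.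

What of the axis itself? C7-N4 moves from 1.40 Å in the starting form to 1.44 Å at the top of the barrier and to 1.39 Å in the final form. On the axis at the saddle point the forecaster offered 1.45 Å, which is 0.01 Å too long.

And the atoms around it? The angle sum at N4 goes from 344° in the starting form to about 330° at the top of the barrier and to 348° in the final form. In the starting form C7-N3 is 1.38 Å, at the top of the barrier 1.36 Å, in the final form 1.38 Å. At the top of the barrier the twist about C7-N3 (zero when flat) comes to about 0°; it is about 5° in the starting form and about 5° in the final form. C7-O6 keeps the value 1.22 Å from start to end.

Just one of the two ways over the top was calculated. Keep in mind what stands behind these energies. The potential imitates ωB97M-V with def2-TZVPD.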